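What sits on the reacting atoms? In `O=[C:4]=[CH:5]Cl`, a ketene, C4 carries a doubly bonded oxygen and is doubly bonded to C5 as well. C5 carries a chlorine and a hydrogen. In `COC(=O)[CH:6]=[O:8]`, an aldehyde, C6 carries a hydrogen and the ester group and is doubly bonded to O8.

Which bonds have to change? Two bonds form, C5-C6 and C4-O8. C5-C4 drops to a single bond, and C6-O8 drops to a single bond. The product `COC(=O)[C@H:6]1[O:8][C:4](=O)[C@@H:5]1Cl` has a four-membered ring. Its members are C4, C5, C6 and O8, and the ester group stays on C6 while the chlorine stays on C5.

What would one expect from these structures alone? The forecaster reasoned that C4 should be strongly electrophilic between its two cumulated double bonds. It thought the chlorine on C5 should make C4 a still better acceptor. O8 should be the natural nucleophile. The forecaster pictured O8 leaning toward C4 at small cost, and that contact should develop before the carbon-carbon bond does. It judged that the transition state should sit roughly midway along the path, with the oxygen-carbon bond advanced and the carbon-carbon bond still distant. The forecaster reasoned that the barrier should be that of a four-membered ring closing from a complex with two such unequal bonds. It expected a single continuous descent beyond the transition state, with no intermediate on the way.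

From here on the calculation speaks: what follows is electronic energy at B3LYP-D3(BJ)/def2-SVP in the gas phase wherever nothing else is named, with each barrier counted from the complex of the two partners. By bond order is meant the Wiberg bond order in the IAO basis.

Where do the atoms stand near the start? The place to look is the two pairs of atoms that end up bonded, C5 with C6 and C4 with O8. 2% into the stretch of the path in which the bonds change, the electronic energy at B3LYP-D3(BJ)/def2-SVP in the gas phase stands at 11.0 kcal/mol above the complex of the two partners; C5-C6 is 2.65 Å long (bond order 0.05), C4-O8 is 2.33 Å long (0.06).

Where on the path does the transition state lie? The transition state comes at 30% of the stretch of the path in which the bonds change. For its position, the blind forecast that the transition state would be central does not hold: judged by how far the bond changes have come, the transition state is early.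

How high is that saddle point? The calculation gives a 19.5 kcal/mol barrier in electronic energy above the complex of the two partners at B3LYP-D3(BJ)/def2-SVP in the gas phase. Beside it stands a 21.6 kcal/mol barrier in electronic energy above the complex of the two partners at ωB97M-V/def2-TZVP//B3LYP-D3(BJ)/def2-SVP in the gas phase. The blind forecast of 22.0 kcal/mol for the barrier in electronic energy above the complex of the two partners at B3LYP-D3(BJ)/def2-SVP in the gas phase was 2.5 kcal/mol too high.

Do the two new bonds change together or one after the other? C4-O8 is half changed at 36% of the stretch of the path in which the bonds change. C5-C6 is half changed at 44% of that stretch. On the sequence, the blind forecast that C4-O8 would change before C5-C6 along the path has the numbers leaning its way: they put C4-O8 ahead, though not by enough on every measure for a firm call.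

Beyond the saddle point the same two pairs of atoms are worth another look. 51% into the stretch of the path in which the bonds change, the electronic energy at B3LYP-D3(BJ)/def2-SVP in the gas phase stands at 11.4 kcal/mol above the complex of the two partners; C5-C6 is 2.12 Å long (bond order 0.59), C4-O8 is 1.47 Å long (0.81).

What remains is the form of the whole path. The blind forecast that the path would run in one stage holds: the path has a single stage.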